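In the reactant `C/[N:4]=[O+:2]/[CH-:6]C[C@H:7](C)[C:1](=O)O` the carbon C6 carries a formal negative charge and is bonded to the positively charged oxygen O2, which in turn is doubly bonded to N4, a nitrogen that bears a methyl group. One methylene group separates C6 from C7. C7 is a stereocentre with a methyl group and the carboxylic acid carbon C1 attached to it. In the product `C[N:4]([O:2][CH:6]1C[CH:7]1C)[C:1](=O)O` the formal charges are gone. C6 and C7 are joined to each other and to the methylene carbon between them, so a three-membered carbon ring has closed, with the methyl group still on C7 and O2 still on C6. The carboxyl carbon C1 has left C7 and now sits on N4, which keeps its methyl group and its link to O2. Read as bond changes, C6-C7 forms, N4-C1 forms, and C7-C1 breaks. The whole acid group therefore migrates from carbon to nitrogen in the same step in which the ring closes.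

How high is the saddle point of such a step, and how does the answer depend on the level at which the energy is evaluated? The saddle point and the minima on both sides of it were optimised at B3LYP-D3(BJ)/def2-SVP; every other level enters as a single point on those structures. For what follows, energies are given in electronic energy at B3LYP-D3(BJ)/def2-SVP in the gas phase, unless something else is named, and a barrier is counted from the minimum at the reactant end of the path. At the geometry's own level the step has a barrier in electronic energy above the minimum at the reactant end of the path at B3LYP-D3(BJ)/def2-SVP in the gas phase that comes to 47.8 kcal/mol. The accompanying change between the two minima is a -31.1 kcal/mol reaction energy in electronic energy between the minima at the two ends of the path at B3LYP-D3(BJ)/def2-SVP in the gas phase.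

What does the dispersion term contribute? With the term left out, the calculation gives a barrier in electronic energy above the minimum at the reactant end of the path at B3LYP/def2-SVP//B3LYP-D3(BJ)/def2-SVP in the gas phase that comes to 49.8 kcal/mol, along with a -31.8 kcal/mol reaction energy in electronic energy between the minima at the two ends of the path at B3LYP/def2-SVP//B3LYP-D3(BJ)/def2-SVP in the gas phase. Stated as a shift, at B3LYP-D3(BJ)/def2-SVP, in electronic energy, the D3(BJ) dispersion term lowers the barrier, counted from the minimum at the reactant end of the path, by 2.0 kcal/mol.

What do the two levels with the triple-zeta basis set give? The first of them yields a barrier in electronic energy above the minimum at the reactant end of the path at M06-2X/def2-TZVP//B3LYP-D3(BJ)/def2-SVP in the gas phase that comes to 41.6 kcal/mol, and for the step as a whole it yields a -40.1 kcal/mol reaction energy in electronic energy between the minima at the two ends of the path at M06-2X/def2-TZVP//B3LYP-D3(BJ)/def2-SVP in the gas phase. As a difference, set against B3LYP-D3(BJ)/def2-SVP, M06-2X/def2-TZVP//B3LYP-D3(BJ)/def2-SVP lowers the barrier, counted from the minimum at the reactant end of the path, by 6.1 kcal/mol, both in electronic energy in the gas phase. The remaining level returns a barrier in electronic energy above the minimum at the reactant end of the path at ωB97M-V/def2-TZVP//B3LYP-D3(BJ)/def2-SVP in the gas phase that comes to 41.1 kcal/mol, and its value for the overall change is a -37.4 kcal/mol reaction energy in electronic energy between the minima at the two ends of the path at ωB97M-V/def2-TZVP//B3LYP-D3(BJ)/def2-SVP in the gas phase. For this last level, set against B3LYP-D3(BJ)/def2-SVP, ωB97M-V/def2-TZVP//B3LYP-D3(BJ)/def2-SVP lowers the barrier, counted from the minimum at the reactant end of the path, by 6.6 kcal/mol, both in electronic energy in the gas phase.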